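How high is the barrier when this ring nitrogen meets chloromethane? Let us put the step on the board: `Cc1c(OCC(O)=O)ccc(C[N:9]2Cc3ccccc3[C@H]2C(O)=O)c1.[CH3:6][Cl:2]>>Cc1cc(C[N@@+:9]2([CH3:6])Cc3ccccc3[C@H]2C(=O)O)ccc1OCC(=O)O.[Cl-:2]`. As drawn, the step is an SN2 attack on an alkyl halide by a tertiary amine.

We read the structures slowly. The substrate holds a five-membered ring fused to a benzene ring. N9 is a member of that ring and bears three carbons: the ring methylene, the ring methine with its carboxylic acid group, and the methylene that links out to the second arene. That arene carries a methyl group and an ether chain ending in another carboxylic acid. C6 is the methyl carbon of the chloromethane, with three hydrogens and Cl2 as its neighbours.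

One bond forms, N9-C6, and one breaks, C6-Cl2. In the product N9 carries four carbons and a formal positive charge, and Cl2 stands alone as chloride.

So we have questions for the calculation. How long are these two bonds at the saddle point? In the reactant picture we find a C6-Cl2 separation of 1.79 Å at the path's reactant end. The optimised saddle point has lengths of 1.99 Å for N9-C6 and 2.34 Å for C6-Cl2 at the saddle. On the product side we read N9-C6 measuring 1.50 Å at the path's product end.

A word on our terms: charges and Wiberg bond orders stem from GFN2-xTB. What bond orders do the two changing bonds have at the transition state? We find a bond order of 0.41 for N9-C6 at the saddle and a bond order of 0.50 for C6-Cl2. And which partner gives electrons? Here the substrate has given up charge at the saddle point, and the chloromethane has taken up charge at the transition state.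

That leaves our opening question, and for it we need an energy. A neural network potential named OrbMol v2 supplied coordinates and energies. For what comes next, barriers start from the isolated molecules, as gas-phase free energy (low modes after Grimme, 298 K, 1 atm), where nothing else is named. For the step on our board the calculation finds a barrier of 35.7 kcal/mol. One starting conformer underlies the barrier. The potential was fitted to ωB97M-V/def2-TZVPD.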